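The question: starting from `[CH2:2]=[CH:5]/[CH:1]=[CH:4]\[C@H:7](C)OC(C)(C)C`, what barrier belongs to each of the two hydrogen shifts that end in `C/C=C\C=C(\C)OC(C)(C)C` and `C/C=C\C=C(/C)OC(C)(C)C`, and what separates their transition states?

Both paths start from this one structure and change the same bonds; they go by the names of their products, the ZZ-alkenes path and the EZ-alkenes path. The reactant is a conjugated diene. C7 carries a methyl group, a tert-butoxy group and H7, and it is joined to C4. C4 and C1 are double-bonded, C1 is joined to C5, and C5 and C2 are double-bonded, with C2 as the methylene end of the chain.

With the reacting atoms labelled, the ZZ-alkenes step is `CC(C)(C)O[C@@H:7](C)/[CH:4]=[CH:1]\[CH:5]=[CH2:2]>>CC(C)(C)O/[C:7](C)=[CH:4]\[CH:1]=[CH:5]/[CH3:2]`, and the EZ-alkenes step is `CC(C)(C)O[C@@H:7](C)/[CH:4]=[CH:1]\[CH:5]=[CH2:2]>>CC(C)(C)O/[C:7](C)=[CH:4]/[CH:1]=[CH:5]\[CH3:2]`. The hydrogen H7 travels from one end of this five-carbon chain to the other. H7-C7 breaks and H7-C2 forms. C7-C4 rises to a double bond and C1-C5 rises to a double bond, while C4-C1 drops to a single bond and C5-C2 drops to a single bond. C2 ends up in a new methyl group.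

The fork lies at C7-C4. In the product of the ZZ-alkenes path, the oxygen on C7 and the atom C1 stand on the same side of this new double bond. In the product of the EZ-alkenes path they stand on opposite sides, with the methyl group of C7 on the side of C1. At C1-C5 the two products are drawn alike, with C4 and C2 on the same side.

Three questions stand open. How is H7 shared between C7 and C2 at each transition state? How high is each barrier? And what separates the two transition states?

For the progress of the bonds, the charges are IAO charges and the bond orders are of Wiberg's kind, in the IAO basis, at B3LYP-D3(BJ)/def2-SVP. On the sharing of the hydrogen, H7-C7 and H7-C2 are about equally far along at the ZZ-alkenes transition state, and H7-C7 and H7-C2 are about equally far along at the EZ-alkenes transition state. Where does each saddle point lie between reactant and product? In the calculation, the transition state is central in both paths.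

Now the heights of the two barriers. Unless something else is named, an energy here is an electronic energy at ωB97M-V/def2-TZVP on geometries from B3LYP-D3(BJ)/def2-SVP in the gas phase, and a barrier is counted from the reactant at its lowest located minimum. For the two transition states, from the ZZ-alkenes path to the EZ-alkenes path the barrier in electronic energy above the reactant at its lowest located minimum at ωB97M-V/def2-TZVP//B3LYP-D3(BJ)/def2-SVP in the gas phase goes down by 2.5 kcal/mol, from 40.1 kcal/mol to 37.6 kcal/mol. On these barriers, the EZ-alkenes path is favoured over the ZZ-alkenes path, of the paths computed.

What, then, separates the two saddle points? Set side by side, the two paths are about the same in the mean share of their change in bond order that the two forming and breaking bonds have made, the charge on H7, the charge on C7, the charge on C2 and the synchronicity, all at the transition state. The difference drawn in the structures remains the one at C7-C4: the oxygen stands on the side of C1 in one product, and the methyl group of C7 stands there in the other.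

What do the two products show in energy? The ZZ-alkenes path has a reaction energy of -5.0 kcal/mol in electronic energy between the separate, relaxed molecules of the two sides at ωB97M-V/def2-TZVP//B3LYP-D3(BJ)/def2-SVP in the gas phase on the ZZ-alkenes path. The EZ-alkenes path has a reaction energy of -4.5 kcal/mol in electronic energy between the separate, relaxed molecules of the two sides at ωB97M-V/def2-TZVP//B3LYP-D3(BJ)/def2-SVP in the gas phase on the EZ-alkenes path. For the overall step, the reaction energy in electronic energy between the separate, relaxed molecules of the two sides at ωB97M-V/def2-TZVP//B3LYP-D3(BJ)/def2-SVP in the gas phase on the ZZ-alkenes path, -5.0 kcal/mol, and that on the EZ-alkenes path, -4.5 kcal/mol, are about the same.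

And how do the barriers stand at the level of the geometries themselves? There, the barrier in electronic energy above the reactant at its lowest located minimum at B3LYP-D3(BJ)/def2-SVP in the gas phase on the ZZ-alkenes path, 34.9 kcal/mol, is higher than that on the EZ-alkenes path, 33.1 kcal/mol.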